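A forecaster looking at this step had the drawn structures, the bonds that change, the level and the medium in front of it, and none of the calculation's numbers. The reaction as drawn is `CS(=O)(=O)[N:8]=[N+:2]=[N-:9].C/[CH:4]=[CH:3]\OC(F)(F)F>>CS(=O)(=O)[N:8]1[N:2]=[N:9][C@@H:4](C)[C@H:3]1OC(F)(F)F`. The step drawn here, read from left to right, is a 1,3-dipolar cycloaddition of an azide to an alkene. Partner A is `CS(=O)(=O)[N:8]=[N+:2]=[N-:9]`, which bears N2, N8 and N9, and partner B is `C/[CH:4]=[CH:3]\OC(F)(F)F`, which bears C3 and C4. On partner A, N8 carries the sulfonyl group and N9 is the open end of the chain of three nitrogens, with N2 in the middle. On partner B, C3 carries the trifluoromethoxy group and C4 carries the methyl group. Two bonds form, N8-C3 and N9-C4, and the product is a ring of five atoms.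

The forecaster reasoned that the sulfonyl group would lower the acceptor orbital of partner A, and that electrons would flow from partner B into partner A. The forecaster thought C4 should be the nucleophilic end of partner B and C3 the electrophilic end. The forecaster judged N9 to be the electrophilic site of partner A and N8 its nucleophilic end. The forecaster expected N9-C4 to be clearly the more advanced bond at the transition state, with N8-C3 lagging at a greater distance. The forecaster argued that the trifluoromethyl group would temper the donor strength of the oxygen, and that the imbalance between the two bonds should be moderate. The forecaster reasoned that partner A would have to bend and partner B would have to lose planarity, and the forecaster guessed a figure for the barrier in free energy from the complex. The forecaster pictured a transition state roughly midway and called it central.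

Start with the two forming bonds at the saddle point. The optimised structure has an N9-C4 distance of 2.01 Å at the transition state. The forecast of 2.05 Å for N9-C4 turned out 0.04 Å too long, which counts as a hit. The other new bond shows an N8-C3 distance of 2.22 Å. The forecast of 2.35 Å for N8-C3 turned out 0.13 Å too long, which counts as a hit. In the finished ring the calculation has an N8-C3 distance of 1.44 Å at the product end of the path and an N9-C4 distance of 1.48 Å.

By bond order is meant the Wiberg bond order in the IAO basis, by charge the IAO charge, at B3LYP-D3(BJ)/def2-SVP. How far have the two new bonds come? The saddle point carries a bond order of 0.43 for N9-C4 at the transition state and a bond order of 0.29 for N8-C3. N9-C4 stands at 44% of its change in bond order, and N8-C3 stands at 29% of its change in bond order. On average the two forming bonds stand at 37% of their change in bond order. The blind forecast that the transition state would be central does not hold: the saddle point is early. The two alkene carbons keep a bond order of 1.44 for C3-C4 at the transition state. The nitrogen chain shows a bond order of 1.37 for N8-N2 beside a bond order of 2.07 for N2-N9.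

Now the frontier orbitals of the two molecules. The calculation places the HOMO of partner B at -7.0 eV at B3LYP-D3(BJ)/def2-SVP and the LUMO of partner A at -2.1 eV at B3LYP-D3(BJ)/def2-SVP. Across the two possible pairings, the gap from the HOMO of partner A to the LUMO of partner B at B3LYP-D3(BJ)/def2-SVP, 8.4 eV, is larger than the gap from the HOMO of partner B to the LUMO of partner A at B3LYP-D3(BJ)/def2-SVP, 4.9 eV. At the saddle point, partner A has taken up 0.17 e of charge at the transition state, and partner B has given up 0.17 e of charge at the transition state.

Then comes the cost of the step. For all that follows, energies are given in free energy (low modes after Grimme, 1 atm) at ωB97M-V/def2-TZVP//B3LYP-D3(BJ)/def2-SVP in the gas phase and a barrier is counted from the complex of the two partners, unless something else is named. Partner by partner, the electronic distortion energy of partner A at B3LYP-D3(BJ)/def2-SVP in the gas phase, 27.8 kcal/mol, is larger than that of partner B, 10.4 kcal/mol. Split into its parts, the 27.8 kcal/mol of electronic energy to distort partner A, the 10.4 kcal/mol of electronic energy to distort partner B and the electronic interaction energy of -23.2 kcal/mol between them add up to the barrier of 15.0 kcal/mol in electronic energy above the separated molecules at B3LYP-D3(BJ)/def2-SVP in the gas phase. Over the whole step the calculation has a -16.8 kcal/mol reaction energy at ωB97M-V/def2-TZVP//B3LYP-D3(BJ)/def2-SVP in the gas phase, in free energy (low modes after Grimme, 1 atm), between the minima at the two ends of the path. The last question is the height of the step, and here the calculation has a 29.7 kcal/mol barrier at ωB97M-V/def2-TZVP//B3LYP-D3(BJ)/def2-SVP in the gas phase, in free energy (low modes after Grimme, 1 atm), above the complex of the two partners. The blind forecast of 22.0 kcal/mol for the barrier in free energy (low modes after Grimme, 1 atm) above the complex of the two partners at ωB97M-V/def2-TZVP//B3LYP-D3(BJ)/def2-SVP in the gas phase turned out 7.7 kcal/mol too low.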